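Two bonds have to form and two have to break in `C[C:2]1([OH:7])C([CH:4]=[O:3])[C:6]1(C)C>>C[C:2](C1[CH:4]([OH:3])[C:6]1(C)C)=[O:7]`: C6-C4 and O3-H7 are the new bonds, while C2-C6 and O7-H7 are lost. Those labels need checking against the structures. The reactant `C[C:6]1(C)C([CH:4]=[O:3])[C:2]1(C)[OH:7]` holds a three-membered ring of C2, C6 and one unlabelled carbon. C2 bears a methyl group and the hydroxyl group of O7 and H7, C6 bears two methyl groups, and the unlabelled ring carbon bears the aldehyde group of C4 and O3. The product `C[C:2](=[O:7])C1[CH:4]([OH:3])[C:6]1(C)C` also holds a three-membered ring, now of C4, C6 and that same unlabelled carbon. C2 stands outside the ring, with its methyl group and a double bond to O7, and the former H7 is bonded to O3. So C2-O7 rises to a double bond and C4-O3 drops to a single bond in the same step. The reacting atoms C2, C6, C4, O3, H7 and O7 form a ring of six atoms at the transition state.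

The drawings fix the two ends of the path and leave three things open. Where along the path does the transition state lie? How high is it? Do the bonds change together or one after the other?

Any number needs its terms stated. Barriers are counted from the minimum at the reactant end of the path; unless something else is named they are given in electronic energy, in the gas phase, at B3LYP-D3(BJ)/def2-SVP. Likewise, the charges are IAO charges and the bond orders are of Wiberg's kind, in the IAO basis.

The place to start is the ring bond C2-C6, read beside C6-C4 and the two bonds to H7. In the calculation, 1% into the stretch of the path in which the bonds change, the electronic energy at B3LYP-D3(BJ)/def2-SVP in the gas phase stands at 20.4 kcal/mol above the minimum at the reactant end of the path; C6-C4 is 2.45 Å long (bond order 0.07), O3-H7 is 1.79 Å long (0.09), C2-C6 is 1.67 Å long (0.82), O7-H7 is 0.98 Å long (0.77).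

The next thing to look at is the saddle point of the path, and the sceptic's question is where exactly it lies. The transition state comes at 60% of the stretch of the path in which the bonds change. A percentage of the path is one measure, and the bond changes themselves are another. How do they place it? Judged by how far the bond changes have come, the transition state is central. What do the four bonds look like at that spot? On the computed path, 60% into the stretch of the path in which the bonds change, the electronic energy at B3LYP-D3(BJ)/def2-SVP in the gas phase stands at 41.3 kcal/mol above the minimum at the reactant end of the path; C6-C4 is 2.11 Å long (bond order 0.39), O3-H7 is 1.36 Å long (0.33), C2-C6 is 2.30 Å long (0.29), O7-H7 is 1.12 Å long (0.54).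

How high is that saddle, then? The computed saddle point has a barrier of 41.3 kcal/mol in electronic energy above the minimum at the reactant end of the path at B3LYP-D3(BJ)/def2-SVP in the gas phase. Beside that comes a barrier of 48.7 kcal/mol in electronic energy above the minimum at the reactant end of the path at ωB97M-V/def2-TZVP//B3LYP-D3(BJ)/def2-SVP in the gas phase.

That leaves the question of order, which one geometry cannot answer. The whole stretch has to be asked, with the ring bond C2-C6 as the bond to compare with each of the others. Along the path C6-C4 lags behind C2-C6, along the path O3-H7 lags behind C2-C6, and along the path O7-H7 lags behind C2-C6. What about the hydrogen, which has to change partners? Along the path O7-H7 and O3-H7 change together. Does the whole change divide into separate stages? Along the path the bonds change in one stage.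

One more look is needed, past the saddle, at the same four bonds. There, 97% into the stretch of the path in which the bonds change, the electronic energy at B3LYP-D3(BJ)/def2-SVP in the gas phase stands at 14.4 kcal/mol above the minimum at the reactant end of the path; C6-C4 is 1.67 Å long (bond order 0.85), O3-H7 is 0.98 Å long (0.75), C2-C6 is 2.44 Å long (0.06), O7-H7 is 1.71 Å long (0.11). At 97% of that stretch the path is not yet at its end: the energy there lies 18.3 kcal/mol above the minimum at the product end of the path. The calculation gives a reaction energy of -3.9 kcal/mol in electronic energy between the minima at the two ends of the path at B3LYP-D3(BJ)/def2-SVP in the gas phase.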